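`CC(=O)/[CH:9]=[N+:3](/C)[O-:2].COC[C:6]#[N:7]`

The ring in which the bonds change consists, at the saddle point, of five reacting atoms: C9, N3 and O2 from one partner, C6 and N7 from the other. The reaction as drawn is `CC(=O)/[CH:9]=[N+:3](/C)[O-:2].COC[C:6]#[N:7]>>COC[C:6]1=[N:7][C@@H:9](C(C)=O)[N:3](C)[O:2]1`. As drawn, from left to right, this step is a 1,3-dipolar cycloaddition of a nitrone to a nitrile.

The nitrone `CC(=O)/[CH:9]=[N+:3](/C)[O-:2]` brings a chain of three atoms, C9, N3 and O2. C9 is joined to N3 by a double bond. N3 carries a formal positive charge, and O2, bonded to N3 alone, carries a formal negative charge. The nitrile `COC[C:6]#[N:7]` brings two atoms, C6 and N7, joined by a triple bond. N7 is the terminal atom of that chain and bears no group.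

The groups at the reacting atoms are these. C9 bears one hydrogen and an acetyl group, whose carbonyl carbon is bonded directly to C9. N3 bears a methyl group, beside its bonds to C9 and O2. C6 bears a methoxymethyl group: a methylene unit stands between C6 and the ether oxygen, and that oxygen is thus one atom removed from the reacting carbon. O2 and N7 bear no group.

Two bonds form. C9-N7 joins the carbon end of the nitrone to the nitrogen of the nitrile, and O2-C6 joins the oxygen end of the nitrone to the carbon of the nitrile. C9-N3 drops to a single bond, and N7-C6 drops to a double bond. N3-O2 is drawn as a single bond on both sides of the arrow. Every pair of atoms bonded in the reactants stays bonded in the product, and the acetyl and methoxymethyl groups hold none of the bonds that change.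

The product `COC[C:6]1=[N:7][C@@H:9](C(C)=O)[N:3](C)[O:2]1` contains a five-membered ring, which runs O2, N3, C9, N7, C6 and back to O2. N3 and O2 carry no formal charge there. C9 is drawn as a stereocentre, bonded to hydrogen, the acetyl carbon, N3 and N7. C6 keeps its methoxymethyl group and is bonded to O2 and, by the double bond, to N7.

Energies are electronic, at B3LYP-D3(BJ)/def2-SVP in the gas phase, counted from the complex of the two partners; how far a bond has come means the share made of its change in Wiberg bond order between the path's two ends. The barrier comes to 20.0 kcal/mol, the reaction energy to -14.2 kcal/mol. The saddle point in numbers: C9-N7 2.06 Å (bond order 0.38) and O2-C6 1.82 Å (bond order 0.47). On the mean the two forming bonds have come 41% of their way at the saddle point; the 60 steps of its class computed alike show a median of 40%, eight of ten between 36% and 42%: this step lies at the upper edge of that span, within a point of its end. Up to a reaction energy of -16.6 kcal/mol, their median, these steps make up the more downhill half, with saddle points at a median of 39%; the other half at 41%: in this class the bonds have come less far at the saddle points of the more downhill steps; this step is of the less downhill half. Three classes computed alike, in the order of their median reaction energies, each with that median and with the median of how far the bonds have come at its saddle points: 33 steps of the kind a 1,3-dipolar cycloaddition of a nitrile ylide to a nitrile: -57.3 kcal/mol, 23%; this step's own class, 60 steps: -16.6 kcal/mol, 40%; 198 steps of the kind a retro-Diels-Alder loss of an alkyne from a 7-oxanorbornadiene to a furan: +11.1 kcal/mol, 60%. In this step's class the bonds have come within 4 points of the class's median in eight of ten or more of the steps: so much to allow for on a next step of the class; less far the more downhill that next step is.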